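In `C[C@@H]1OC[C@H:7]([CH3:9])[O:1]1>>C[C@@H]1OC[C-:7]=[O+:1]1.[CH4:9]`, C7 bears a methyl group, C9, and a hydrogen, H7, and its two further neighbours are the ring oxygen O1 and a ring methylene group. O1 is also bonded to an unlabelled ring carbon that bears a methyl group and a hydrogen of its own.

Steps of two public data sets, computed anew, with the same pattern of forming, breaking and order-changing bonds between the same elements make up its class.

What is the reactant? `C[C@@H]1OC[C@H:7]([CH3:9])[O:1]1` is a dioxolane, a saturated five-membered ring of three carbons and two oxygens, with the two oxygens joined through the unlabelled carbon. It is neutral and has two stereocentres as drawn: C7 and that unlabelled carbon. The second ring oxygen and the methyl group on the unlabelled carbon stand apart from the bonds that change.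

Which bonds change? C7-H7 breaks and C9-C7 breaks, so the hydrogen and the methyl group both part from the ring. C9-H7 forms, so they leave as one molecule.

What is new in the products? They are `C[C@@H]1OC[C-:7]=[O+:1]1` and `C`, and the second is methane. In the first, the five-membered ring is intact and C7-O1 rises to a double bond. C7 now bears a formal negative charge and O1 a formal positive charge, and the ring methylene group is the one other neighbour of C7. The unlabelled carbon remains as the one stereocentre.

What shape do the reacting atoms take at the saddle point? There C7, H7 and C9 form a three-membered ring, and C7-O1 lies outside it.

Both barriers are electronic energies in the gas phase, counted from the minimum at the reactant end of the path, on geometries from B3LYP-D3(BJ)/def2-SVP. The barrier of this step: 87.3 kcal/mol at M06-2X/def2-TZVP; 86.5 kcal/mol at ωB97M-V/def2-TZVP; the move, -0.8 kcal/mol. Eight of ten of the 223 steps of its class computed alike show a move between -2.2 kcal/mol and -0.2 kcal/mol, with a median of -0.8 kcal/mol: this step lies inside that span. A next step of this class computed alike: its barrier at M06-2X/def2-TZVP plus the class's median, give or take 1.4 kcal/mol, is what to expect at ωB97M-V/def2-TZVP: it held in eight of ten or more of these steps. For this step the sum is 86.5 kcal/mol and the barrier at ωB97M-V/def2-TZVP 86.5 kcal/mol: 0.0 kcal/mol apart, within the allowance; taken as it is, the barrier at M06-2X/def2-TZVP misses that at ωB97M-V/def2-TZVP by 0.8 kcal/mol; this step is itself among the 223 steps counted.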